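At the reactant end of the path stand two partners: a fluorinated pyrone, `O=c1occcc1F`, and a terminal alkyne with a difluoromethyl group, `C#CC(F)F`. Drawn with labels on the reacting atoms, the step is `O=c1o[cH:2][cH:6][cH:3][c:8]1F.FC(F)[C:1]#[CH:4]>>O=C1O[C@@H:2]2[CH:6]=[CH:3][C@@:8]1(F)[C:1](C(F)F)=[CH:4]2`. As drawn, from left to right, this step is a Diels-Alder reaction of a 2-pyrone with an alkyne.

The pyrone is a six-membered ring with one ring oxygen and a carbonyl group. Going round it from that oxygen, one meets C2, C6, C3 and C8, and then the carbonyl carbon; C8 carries the fluorine, and C2 a hydrogen. In the alkyne, C1 bears the difluoromethyl group and C4 a hydrogen. As drawn, two bonds form, C8-C1 and C2-C4, which ties the substituted alkyne carbon to the fluorine-bearing ring carbon and the hydrogen-bearing alkyne carbon to the ring carbon next to oxygen. Around them the drawing rearranges the rest: C3-C6 rises to a double bond, C8-C3 and C6-C2 each drop to a single bond, and C1-C4 drops from a triple to a double bond. The drawn product is bicyclic, with C8 and C2 as bridgeheads joined by three two-atom bridges: the carbonyl carbon with the ring oxygen, C3 with C6, and C1 with C4.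

The energies and bond orders along this change come from the calculation. Barriers are counted from the complex of the two partners; unless something else is named they are given in electronic energy, in the gas phase, at B3LYP-D3(BJ)/def2-SVP. Charges are IAO charges and bond orders are Wiberg bond orders in the IAO basis.

The atoms to watch are C8 and C1 on one side of the ring, C2 and C4 on the other. 25% into the stretch of the path in which the bonds change, the electronic energy at B3LYP-D3(BJ)/def2-SVP in the gas phase stands at 20.0 kcal/mol above the complex of the two partners; C8-C1 is 2.45 Å long (bond order 0.14), C2-C4 is 2.31 Å long (0.20).

Where does the transition state lie? The transition state lies at 38% of the stretch of the path in which the bonds change. How high does it stand? The step has a barrier in electronic energy above the complex of the two partners at B3LYP-D3(BJ)/def2-SVP in the gas phase that comes to 22.2 kcal/mol. Beside it stands a barrier in electronic energy above the complex of the two partners at ωB97M-V/def2-TZVP//B3LYP-D3(BJ)/def2-SVP in the gas phase that comes to 24.5 kcal/mol. How far have the two forming bonds come there? The two forming bonds have made 32% of their change in bond order at the transition state, on average: by that measure (under 40% early, over 60% late) it is early; where it lies on the way, in per cent of the stretch, is another measure. The path runs in one stage.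

Now back to the same four atoms, C8, C1, C2 and C4. 99% into the stretch of the path in which the bonds change, the electronic energy at B3LYP-D3(BJ)/def2-SVP in the gas phase stands at 22.0 kcal/mol below the complex of the two partners; C8-C1 is 1.65 Å long (bond order 0.88), C2-C4 is 1.55 Å long (0.97). At 99% of that stretch the path is not yet at its end: the energy there lies 12.8 kcal/mol above the minimum at the product end of the path. The calculation gives a -34.8 kcal/mol reaction energy in electronic energy between the minima at the two ends of the path at B3LYP-D3(BJ)/def2-SVP in the gas phase.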